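In `O=c1o[cH:6][c:2](C(F)(F)F)[cH:3][cH:5]1.CS[C:9]#[CH:1]>>CS[C:9]1=[CH:1][C@H:5]2C(=O)O[C@@H:6]1[C:2](C(F)(F)F)=[CH:3]2`, the bonds to be made are C5-C1 and C6-C9, each joining a ring carbon of the pyrone to a carbon of the alkyne. As drawn, from left to right, this step is a Diels-Alder reaction of a 2-pyrone with an alkyne. No bond breaks in this step, and the other four changes alter the multiplicity of bonds whose atoms stay joined. The pyrone `O=c1[cH:5][cH:3][c:2](C(F)(F)F)[cH:6]o1` is a six-membered ring of five carbons and one oxygen. Going round it from the carbonyl carbon, the ring atoms are C5, C3, C2, C6 and the ring oxygen, which closes back onto the carbonyl carbon, so the ring contains an ester group. Written with localised bonds, the ring has double bonds at C5-C3 and C2-C6, joined by the single bond C3-C2, and these four carbons make up the diene. The ends of that diene differ as drawn. C5 carries a hydrogen and is bonded to the carbonyl carbon. C6 carries a hydrogen and is bonded to the ring oxygen, and its neighbour C2 bears the trifluoromethyl group. C3 carries a hydrogen. The alkyne `[CH:1]#[C:9]SC` has the triple bond C1-C9, with a hydrogen on the terminal carbon C1 and a methylsulfanyl group, attached through sulfur, on C9. The pairing as drawn therefore links the terminal carbon C1 to C5, beside the carbonyl carbon, and the sulfur-bearing carbon C9 to C6, beside the ring oxygen. In the product `CS[C:9]1=[CH:1][C@@H:5]2[CH:3]=[C:2](C(F)(F)F)[C@H:6]1OC2=O`, C5-C3 and C2-C6 have each dropped to a single bond, C3-C2 has risen to a double bond, and C1-C9 has become a double bond. The atoms C5, C1, C9, C6, C2 and C3 now form a new six-membered carbocycle. C5 and C6 are bridgeheads, each still carrying its hydrogen, and three two-atom bridges join them: C1 and C9, C3 and C2, and the carbonyl carbon with the ring oxygen. The trifluoromethyl group remains on the double bond at C2, and the methylsulfanyl group remains on the double bond at C9. A bond's progress is the share made of its change in Wiberg bond order from end to end of the path; the energies, electronic, in the gas phase, at B3LYP-D3(BJ)/def2-SVP, count from the complex of the two partners. The step has a barrier of 22.8 kcal/mol and a reaction energy of -34.3 kcal/mol. The saddle point has C5-C1 at 2.22 Å (bond order 0.33) and C6-C9 at 2.24 Å (bond order 0.31). There the two forming bonds have come 33% of their way on the mean; in its class, 157 steps computed alike, the median is 33% and eight of ten lie between 31% and 35%: this step lies inside that span. Halved at the median of their reaction energies, -31.9 kcal/mol, these steps show a median of 32% at the saddle points of the more downhill half and of 34% in the other half: in this class the bonds have come less far at the saddle points of the more downhill steps; this step is of the more downhill half. The 154 classes computed alike, cut in three by their median reaction energies: in the most downhill third (-108.0 kcal/mol to -35.0 kcal/mol) the classes' saddle points lie at a median of 26%, in the middle third at 39%, in the third at the uphill end (-10.0 kcal/mol to +38.3 kcal/mol) at 51%; this step's class, at -31.9 kcal/mol, is of the middle third; for related steps textbooks know this direction, the more downhill the earlier the saddle point, as the Hammond postulate. In this step's class the bonds have come within 2 points of the class's median in eight of ten or more of the steps: so much to allow for on a next step of the class; less far the more downhill that next step is.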